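Which bonds change when `C[Si](C)(C)C[C@@:6]1(C)[CH:5]=[CH:3][C:1]1=O>>C[Si](C)(C)C/[C:6](C)=[CH:5]/[CH:3]=[C:1]=O` runs from left to right?

Start with the one bond that has to break, and that is C1-C6. Around it, C5-C6 rises to a double bond, C3-C5 drops to a single bond, and C1-C3 rises to a double bond. As drawn, from left to right, this step is an electrocyclic ring opening of a cyclobutenone to a vinylketene.

Now look at the left-hand molecule. It is a four-membered carbocycle of C1, C3, C5 and C6, with a carbonyl oxygen on C1 and one hydrogen each on C3 and C5. C6 is its stereocentre, and beyond the ring it carries a methyl group and a trimethylsilylmethyl group, whose methylene joins C6 to silicon. The right-hand molecule is an open chain of the same four carbons. C1 ends it as the central carbon of the ketene unit, between C3 and oxygen. At the other end, C6 is an alkene carbon with the methyl and trimethylsilylmethyl groups, and the drawing puts the trimethylsilylmethyl group trans to C3 across C5-C6.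

No structure was relaxed in a solvent model: each such model acts on the gas-phase geometries as they are; as its zero a barrier has the reactant at its lowest located minimum; the barriers told here are electronic energies, all at B3LYP-D3(BJ)/def2-SVP. In the gas phase this step's barrier is 24.9 kcal/mol; in a conductor-like polarizable continuum model of toluene it is 25.5 kcal/mol: a change of +0.6 kcal/mol. Across the 919 steps counted in this class, the shifts centre on a median of +0.8 kcal/mol, with eight of ten inside +0.3 kcal/mol to +1.1 kcal/mol; this step is one of the counted; it lies within that span. Where a further step of this class comes in, the barrier in the gas phase plus 0.8 kcal/mol serves as the estimate of the one in the conductor-like model of toluene, in most cases within 0.5 kcal/mol, the farthest that the span runs from its median; the margin tells how well the one medium's barrier can stand in for the other's, nothing on the continuum model's accuracy; with 0.5 kcal/mol of margin on 0.8 kcal/mol, eight cases of ten share the sign of the shift, while its size runs from +0.3 kcal/mol to +1.1 kcal/mol. This step's barrier by the rule is 24.9 kcal/mol plus 0.8 kcal/mol, which is 25.7 kcal/mol; computed in the conductor-like model of toluene, the barrier is 25.5 kcal/mol, so that 0.2 kcal/mol lies between the two, inside the margin; the barrier in the gas phase, left as it is, lies 0.6 kcal/mol from the value computed in the conductor-like model of toluene.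

How often such an estimate holds was counted on some computed cases of the class; for further cases it may hold less often.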